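Start with the groups on the reacting atoms in `F[C:8]([CH:7]=[CH2:5])=[CH2:3].FC(F)[CH:6]=[O:9]>>FC(F)[C@H:6]1[CH2:3][C:8](F)=[CH:7][CH2:5][O:9]1`. C8 carries the fluorine, and its neighbour C3 is a bare methylene end. C5 is the other methylene end, joined to C8 through C7. On the aldehyde, C6 bears the difluoromethyl group and is double-bonded to O9. C3-C6 forms and C5-O9 forms, and these two new bonds close the six-membered ring of the drawn product. In that ring C8-C7 rises to a double bond, while C3-C8, C7-C5 and C6-O9 each drop to a single bond.

The step drawn here, read from left to right, is a hetero-Diels-Alder reaction of a diene with a heterodienophile.

The forecaster reasoned that the difluoromethyl group would pull electron density from the carbonyl and make C6 more electrophilic. It expected the fluorine on C8 to leave C3 a reasonable nucleophilic end. The barrier should then be lower than for an unactivated aldehyde, yet still a real climb. The forecaster judged that trading two pi bonds for two new sigma bonds should release energy. It reasoned that the gain should be smaller than in an all-carbon ring closure, with a strong carbonyl pi bond to give up and diene conjugation to lose.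

For the figures that follow, here the level is ωB97M-V/def2-TZVP//B3LYP-D3(BJ)/def2-SVP in the gas phase, energies are told in electronic energy and a barrier is measured from the separated molecules, save where something else is named. The calculation finds a barrier of 18.6 kcal/mol above the separated molecules, in electronic energy at ωB97M-V/def2-TZVP//B3LYP-D3(BJ)/def2-SVP in the gas phase. The blind forecast of 27.0 kcal/mol for the barrier in electronic energy above the separated molecules at ωB97M-V/def2-TZVP//B3LYP-D3(BJ)/def2-SVP in the gas phase proved 8.4 kcal/mol too high.

Other kinds of energy put other figures on the same saddle point. Zero-point energy comes next, with a barrier of 20.5 kcal/mol above the separated molecules, in electronic energy with zero-point energy at ωB97M-V/def2-TZVP//B3LYP-D3(BJ)/def2-SVP in the gas phase. Enthalpy then stands at a barrier of 19.6 kcal/mol above the separated molecules, in enthalpy at ωB97M-V/def2-TZVP//B3LYP-D3(BJ)/def2-SVP in the gas phase. Free energy, taken harmonically, comes to a barrier of 33.8 kcal/mol above the separated molecules, in free energy (harmonic, 1 atm) at ωB97M-V/def2-TZVP//B3LYP-D3(BJ)/def2-SVP in the gas phase.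

The treatment of low modes after Grimme gives each vibration an entropy between that of a harmonic oscillator and that of a free rotor, closer to the rotor the softer the vibration, while zero-point energy and enthalpy stay harmonic. With that treatment the count stands at a barrier of 34.2 kcal/mol above the separated molecules, in free energy (low modes after Grimme, 1 atm) at ωB97M-V/def2-TZVP//B3LYP-D3(BJ)/def2-SVP in the gas phase. Changing the standard state gives a barrier of 31.9 kcal/mol above the separated molecules, in free energy (harmonic, 1 M) at ωB97M-V/def2-TZVP//B3LYP-D3(BJ)/def2-SVP in the gas phase. The same change under the Grimme treatment gives a barrier of 32.3 kcal/mol above the separated molecules, in free energy (low modes after Grimme, 1 M) at ωB97M-V/def2-TZVP//B3LYP-D3(BJ)/def2-SVP in the gas phase.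

From where is the climb counted? Up to here the count started at the separated molecules. The two partners also form a complex, a minimum of its own, and from it the saddle point stands at a barrier of 19.9 kcal/mol above the complex of the two partners, in electronic energy at ωB97M-V/def2-TZVP//B3LYP-D3(BJ)/def2-SVP in the gas phase. In free energy, that same complex serves as the zero for a barrier of 24.2 kcal/mol above the complex of the two partners, in free energy (harmonic, 1 M) at ωB97M-V/def2-TZVP//B3LYP-D3(BJ)/def2-SVP in the gas phase.

How far apart do the two zeros lie? Counted from the complex of the two partners the barrier in electronic energy at B3LYP-D3(BJ)/def2-SVP in the gas phase is 3.1 kcal/mol higher than counted from the separated molecules. Keep basis-set superposition in mind: with a double-zeta basis, partners that sit close use each other's basis functions, so the complex and the saddle point both come out a few kcal/mol too low relative to the separated molecules.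

Now to where the step leads. The step has a reaction energy of -29.1 kcal/mol between the minima at the two ends of the path, in electronic energy at B3LYP-D3(BJ)/def2-SVP in the gas phase. It also has a reaction energy of -30.6 kcal/mol between the minima at the two ends of the path, in electronic energy at ωB97M-V/def2-TZVP//B3LYP-D3(BJ)/def2-SVP in the gas phase. It has a reaction energy of -33.5 kcal/mol between the separate, relaxed molecules of the two sides, in electronic energy at ωB97M-V/def2-TZVP//B3LYP-D3(BJ)/def2-SVP in the gas phase. The blind forecast of -19.0 kcal/mol for the reaction energy in electronic energy between the separate, relaxed molecules of the two sides at ωB97M-V/def2-TZVP//B3LYP-D3(BJ)/def2-SVP in the gas phase proved 14.5 kcal/mol too high.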